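On the left of `N#C[C:7]1=[C:9](C#N)[C@@:10]2(c3ccncc3)[CH:1]=[CH:8][C@@H:4]1[CH2:11][CH2:3]2>>N#C[c:7]1[c:9](C#N)[c:10](-c2ccncc2)[cH:1][cH:8][cH:4]1.[CH2:11]=[CH2:3]`, the bridgehead C10 carries a pyridine ring and the other bridgehead, C4, carries a hydrogen. C10 is bonded to C9 and C4 is bonded to C7. C9 and C7 are joined by a double bond, and each bears a cyano group. The bridge of C1 and C8 is an alkene with one hydrogen on each carbon, and the bridge of C3 and C11 is two methylene groups. The two bonds that hold this methylene bridge, C10-C3 and C4-C11, break. C11-C3 rises to a double bond, and ethene, `C=C`, leaves. The six-membered ring of C10, C9, C7, C4, C8 and C1 remains as the arene `N#Cc1cccc(-c2ccncc2)c1C#N`, with its two cyano groups and the pyridine ring on neighbouring carbons.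

The step drawn here, read from left to right, is a retro-Diels-Alder loss of an alkene from a bicyclooctadiene to an arene.

The saddle point of this step and the minima on both sides were optimised at B3LYP-D3(BJ)/def2-SVP in the gas phase, and every other level here is a single point on those geometries. Two questions are open. How high is the barrier to losing ethene, and how far does that number differ from level to level? Does the reaction energy keep its sign from one level to the next?

Energies are given in electronic energy at B3LYP-D3(BJ)/def2-SVP in the gas phase, unless something else is named, and a barrier is counted from the reactant at its lowest located minimum. The path from the bicyclic reactant to the arene and ethene has a barrier of 28.4 kcal/mol in electronic energy above the reactant at its lowest located minimum at B3LYP-D3(BJ)/def2-SVP in the gas phase. The whole step comes with a -0.1 kcal/mol reaction energy in electronic energy between the separate, relaxed molecules of the two sides at B3LYP-D3(BJ)/def2-SVP in the gas phase.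

The first single point gives a barrier of 29.0 kcal/mol in electronic energy above the reactant at its lowest located minimum at B3LYP/6-31G(d)//B3LYP-D3(BJ)/def2-SVP in the gas phase. For the two ends of the step it gives a -9.3 kcal/mol reaction energy in electronic energy between the separate, relaxed molecules of the two sides at B3LYP/6-31G(d)//B3LYP-D3(BJ)/def2-SVP in the gas phase. In electronic energy in the gas phase, the change from B3LYP-D3(BJ)/def2-SVP to B3LYP/6-31G(d)//B3LYP-D3(BJ)/def2-SVP moves the barrier, counted from the reactant at its lowest located minimum, by 0.6 kcal/mol, which counts as about the same.

The next single point changes only the basis set of the geometry's own level. The step now has a barrier of 25.9 kcal/mol in electronic energy above the reactant at its lowest located minimum at B3LYP-D3(BJ)/def2-TZVP//B3LYP-D3(BJ)/def2-SVP in the gas phase. Its two ends are set apart by a -6.2 kcal/mol reaction energy in electronic energy between the separate, relaxed molecules of the two sides at B3LYP-D3(BJ)/def2-TZVP//B3LYP-D3(BJ)/def2-SVP in the gas phase. In electronic energy in the gas phase, the change from B3LYP-D3(BJ)/def2-SVP to B3LYP-D3(BJ)/def2-TZVP//B3LYP-D3(BJ)/def2-SVP lowers the barrier, counted from the reactant at its lowest located minimum, by 2.5 kcal/mol.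

Two further functionals remain, both with the basis set of that last single point. The first of them gives a barrier of 31.9 kcal/mol in electronic energy above the reactant at its lowest located minimum at M06-2X/def2-TZVP//B3LYP-D3(BJ)/def2-SVP in the gas phase, and the step comes with a 0.2 kcal/mol reaction energy in electronic energy between the separate, relaxed molecules of the two sides at M06-2X/def2-TZVP//B3LYP-D3(BJ)/def2-SVP in the gas phase. In electronic energy in the gas phase, the change from B3LYP-D3(BJ)/def2-SVP to M06-2X/def2-TZVP//B3LYP-D3(BJ)/def2-SVP raises the barrier, counted from the reactant at its lowest located minimum, by 3.5 kcal/mol. The second gives a barrier of 32.5 kcal/mol in electronic energy above the reactant at its lowest located minimum at PBE0-D3(BJ)/def2-TZVP//B3LYP-D3(BJ)/def2-SVP in the gas phase, and the step comes with a 5.4 kcal/mol reaction energy in electronic energy between the separate, relaxed molecules of the two sides at PBE0-D3(BJ)/def2-TZVP//B3LYP-D3(BJ)/def2-SVP in the gas phase. In electronic energy in the gas phase, the change from B3LYP-D3(BJ)/def2-SVP to PBE0-D3(BJ)/def2-TZVP//B3LYP-D3(BJ)/def2-SVP raises the barrier, counted from the reactant at its lowest located minimum, by 4.0 kcal/mol.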